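`COC(=O)c1ccc([C-:8]([CH:1]=[CH2:3])[N+:7]#[C:6]C)cc1>>COC(=O)c1ccc([C:8]2=[CH:1][CH2:3][C:6](C)=[N:7]2)cc1`

`C[C:6]#[N+:7][C-:8](F)[CH:1]=[CH2:3]>>C[C:6]1=[N:7][C:8](F)=[CH:1][CH2:3]1`

One class holds both reactions shown: taken from left to right as drawn, either one is a 1,5-electrocyclisation of a C-vinyl nitrile ylide.

Both the 4-(methoxycarbonyl)phenyl member and the fluoro member are built on one chain of five heavy atoms, C3, C1, C8, N7 and C6 in that sequence, with a methyl group on C6. On the left-hand side each member is an open chain: C1 and C3 make up a vinyl group on C8, C8 carries the formal negative charge, N7 carries the formal positive charge, and N7 is triple-bonded to C6. On the right-hand side each member is an uncharged five-membered ring with one nitrogen in it. The new bond is C6-C3, which forms between the two ends of the chain. C8-C1 rises to a double bond, and C1-C3 drops to a single bond. The triple bond between C6 and N7 is gone, and a double bond joins those two atoms on the right-hand side. The one group that is changed sits on C8. In the 4-(methoxycarbonyl)phenyl member, C8 carries a benzene ring through one of its ring carbons, and the methyl ester stands para to that link, further off from the atoms whose bonds change. In the fluoro member, a fluorine atom stands directly on C8. On the right-hand side each group is still on C8, now a ring atom double-bonded to C1 and single-bonded to N7.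

The structures of reactants and products were optimised once, at B3LYP-D3(BJ)/def2-SVP, and their harmonic frequencies come from that level too; neither the level nor the medium changes: each number is a reaction energy at B3LYP-D3(BJ)/def2-SVP in the gas phase; lower means more negative or less positive, and a lower member is named only where the two differ by more than 1.0 kcal/mol; right-hand side less left-hand side, taken between the reactant and the product, each at its lowest located minimum: that is either member's reaction energy; free energy is meant at 298.15 K, with each molecule as an ideal gas at 1 atm.

In electronic energy the 4-(methoxycarbonyl)phenyl member shows a reaction energy of -42.4 kcal/mol, the fluoro member one of -45.0 kcal/mol: the fluoro member is lower in reaction energy by 2.6 kcal/mol.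

Taken in free energy, the reaction energy is -38.6 kcal/mol in the 4-(methoxycarbonyl)phenyl member's case and -41.4 kcal/mol in the fluoro member's; the two differ by 2.8 kcal/mol, with the fluoro member the lower.

Run the fluoro member's reaction forwards and the 4-(methoxycarbonyl)phenyl member's backwards, on paper: the energy of that exchange is the fluoro member's reaction energy less the 4-(methoxycarbonyl)phenyl member's.

From electronic energy to free energy, +3.8 kcal/mol is the shift of the 4-(methoxycarbonyl)phenyl member's reaction energy and +3.6 kcal/mol that of the fluoro member's; the difference between the two changes by 0.2 kcal/mol, from -2.6 kcal/mol to -2.8 kcal/mol.

From 108 reactions of this class 121 pairs were formed and counted: the median sizes are 3.9 kcal/mol for the shift of a reaction energy and 0.7 kcal/mol for the change of a difference; in eight pairs out of ten the change stays at 1.1 kcal/mol or less; of 82 pairs with a lower member in electronic energy, that member is still the lower in free energy in 79, the other one in none, and the call is too close in 3; the pairs counted for the class include this pair.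

For a pair of the class that was not counted, the difference in electronic energy is kept as the estimate in free energy, with 1.1 kcal/mol either way covering eight cases out of ten; in 79 of the 82 ranked pairs the lower member stays the same; one reaction energy alone shifts by 3.9 kcal/mol in the median, at least double the 0.7 kcal/mol of a difference; the 1.1 kcal/mol reflects how the differences scatter, not how accurate the harmonic treatment is.

In this pair the difference changes by 0.2 kcal/mol, within the rule's 1.1 kcal/mol; and the fluoro member keeps the lower reaction energy from electronic energy to free energy.

How often such an estimate holds was counted on some computed cases of the class; for further cases it may hold less often.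

With the geometries unchanged, a better level, ωB97M-V/def2-TZVP, gives electronic reaction energies of -51.9 kcal/mol for the 4-(methoxycarbonyl)phenyl member and -53.9 kcal/mol for the fluoro member.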